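Which bonds have to be made, and which lost, between the labelled atoms of `CC(=O)[C:3](C)=[N+:6]=[N-:5].FC(F)(F)[N:1]=[CH2:4]>>CC(=O)[C@@:3]1(C)[N:6]=[N:5][N:1](C(F)(F)F)[CH2:4]1`? As drawn, from left to right, this step is a 1,3-dipolar cycloaddition of a diazo compound to an imine. You have to make C3-C4 and N5-N1, the two new bonds of the product side. And what is gone? No atom leaves its partner outright; C3-N6 drops to a single bond, and C4-N1 drops to a single bond. Now meet the molecules. On the left, `CC(=O)[C:3](C)=[N+:6]=[N-:5]` is the diazo compound: C3 carries a methyl group and an acetyl group and is joined to N6, the inner nitrogen, which bears the positive formal charge, while the outer N5 bears the negative one. Beside it, `[CH2:4]=[N:1]C(F)(F)F` is the imine: C4 is a methylene end, and N1 carries the trifluoromethyl group. On the right stands one molecule, `CC(=O)[C@:3]1(C)[CH2:4][N:1](C(F)(F)F)[N:5]=[N:6]1`, with no formal charges. What does its ring look like? It has five atoms, in the order C3, N6, N5, N1, C4, with the three nitrogens in a row. C3 bears four different groups, methyl, acetyl, N6 and C4, and is drawn as a stereocentre with one configuration. One set of geometries, optimised at B3LYP-D3(BJ)/def2-SVP, serves both levels; the energies are electronic, in the gas phase; a reaction energy is the difference between the separate, relaxed molecules of the two sides. At B3LYP-D3(BJ)/def2-SVP this step's reaction energy is -19.1 kcal/mol; at B3LYP-D3(BJ)/def2-TZVP it is -12.3 kcal/mol, a shift of +6.8 kcal/mol. Over 69 counted steps of this class, the shift has its median at +6.8 kcal/mol; +5.6 kcal/mol to +8.4 kcal/mol holds eight of ten; this step is not among those counted; it lies inside that span. For a further step in this class, the reaction energy at B3LYP-D3(BJ)/def2-TZVP is estimated as the one at B3LYP-D3(BJ)/def2-SVP plus 6.8 kcal/mol, with a margin of 1.6 kcal/mol, as far as that span reaches from the median; the margin is on the shift between the two levels alone, not on how accurate either level is. Worked on this step, -19.1 kcal/mol plus 6.8 kcal/mol makes -12.3 kcal/mol: the value at B3LYP-D3(BJ)/def2-TZVP, to the tenth; taken over unchanged, the value at B3LYP-D3(BJ)/def2-SVP would lie 6.8 kcal/mol from the one at B3LYP-D3(BJ)/def2-TZVP. On the same geometries the more reliable ωB97M-V/def2-TZVP gives this step a reaction energy of -23.0 kcal/mol.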